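An aldehyde group and two methyl groups sit on the carbons right next to the reacting atoms in this drawing: `CC1(C)[C@@H](C=O)[C@H:9]2[CH:2]=[CH:3][C@@H:5]1[C:1](=O)[O:4]2>>O=[C:1]=[O:4].CC1(C)[C@@H](C=O)[CH:9]=[CH:2][CH:3]=[CH:5]1`. As drawn, from left to right, this step is a retro-Diels-Alder loss of carbon dioxide from the bicyclic adduct of a 2-pyrone and an alkene. On the left stands one molecule, `CC1(C)[C@@H:5]2[CH:3]=[CH:2][C@@H:9]([O:4][C:1]2=O)[C@@H]1C=O`. Its two bridgehead carbons are C9 and C5. C9 carries one hydrogen and is bonded to O4, to C2 and to the ring carbon with the aldehyde group. C5 carries one hydrogen and is bonded to C1, to C3 and to the ring carbon with the two methyl groups. Three links join these bridgeheads: the alkene pair C2 and C3, the ester pair O4 and C1, with a carbonyl oxygen on C1, and the pair of carbons with the substituents. On the right stand two molecules. One is carbon dioxide, `O=[C:1]=[O:4]`, made up of C1, its carbonyl oxygen and O4. The other is `CC1(C)[CH:5]=[CH:3][CH:2]=[CH:9][C@@H]1C=O`, a cyclohexadiene with the aldehyde group and the two methyl groups. The ring of this diene has six members, all of them carbon. The bonds C5-C1 and C9-O4 break. C5-C3 rises to a double bond, C2-C9 rises to a double bond, C3-C2 drops to a single bond, and O4-C1 rises to a double bond. No bond joins a pair of atoms that was unbonded on the left. Reaction energies are differences between the separate, relaxed molecules of the two sides; all energies are electronic energies in the gas phase; the geometries come from B3LYP-D3(BJ)/def2-SVP and stay the same at both levels. This step's reaction energy is -3.9 kcal/mol at M06-2X/def2-TZVP and -2.3 kcal/mol at ωB97M-V/def2-TZVP: the reaction energy shifts by +1.6 kcal/mol. Within the class, over 384 counted steps, the shift has its median at +1.8 kcal/mol; +1.4 kcal/mol to +2.4 kcal/mol holds eight of ten; this step, one of those counted, lies inside that span. For a further step in this class, its reaction energy at M06-2X/def2-TZVP plus 1.8 kcal/mol stands for the one at ωB97M-V/def2-TZVP; the margin is 0.6 kcal/mol, as far as that span reaches from the median; the margin is on the shift between the two levels alone, not on how accurate either level is. Worked on this step, -3.9 kcal/mol plus 1.8 kcal/mol makes -2.1 kcal/mol; the calculation at ωB97M-V/def2-TZVP has -2.3 kcal/mol, a gap of 0.2 kcal/mol, inside the margin.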